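The problem as set concerns the rearrangement `[H]/N=[C:1]1\C[N:2]1[C:4](C)(C)[C:9](N)=O>>[H]/N=[C:1](\C[N:2]=[C:4](C)C)[C:9](N)=O`, in which one molecule gives one molecule. How high is the barrier, and what is the reaction energy? On the convention of the answer: what follows is electronic energy at B3LYP-D3/TZVP in the gas phase wherever nothing else is named, with each barrier counted from the reactant as the data set optimised it on its own. The energies are the RGD1 data set's own, at B3LYP-D3/TZVP; the set assigned the saddle point to this reaction with a trained classifier and reports no path followed from it at a DFT level; bond orders and charges are ours, at B3LYP-D3(BJ)/def2-SVP on the data set's geometries. The data set lists this step in the opposite direction: the side told here as the reactant is the one that it lists as the product, and the barrier told here is counted from the data set's own energies of the saddle point and of that side.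

The solution begins with the drawn structures. In the reactant `[H]/N=[C:1]1\C[N:2]1[C:4](C)(C)[C:9](N)=O`, C1 and N2 are two of the three atoms of a small ring, the third being a methylene carbon. C1 also carries an exocyclic imine. N2 carries the quaternary carbon C4, and C4 in turn bears two methyl groups and the carboxamide carbon C9. In the product `[H]/N=[C:1](\C[N:2]=[C:4](C)C)[C:9](N)=O` the ring is open. C9 stands on C1, and N2 is doubly bonded to C4, which keeps its two methyl groups. Setting the two pictures side by side gives the list of changes. C9-C4 breaks. C1-N2 breaks. C9-C1 forms. C4-N2 rises to a double bond. The four reacting atoms C1, N2, C4 and C9 make up a ring of four at the transition state, so the carboxamide carbon has to be held between the carbon it leaves and the carbon it reaches.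

Three questions then remain for the solver: where C9 stands at the saddle point, how far each bond has changed there, and what the arrangement costs.

On the position of C9, the forecaster reasoned that the carboxamide carbon could bridge through its pi system. It thought that donation from the amide nitrogen would keep the bridging carbon from becoming too short of electrons. The forecaster expected C9 to lie roughly between C4 and C1, and it expected C9 to be somewhat closer to C4 than to C1. The calculation gives for the saddle point 2.21 Å for C9-C4 and 1.54 Å for C1-N2 and 2.02 Å for C9-C1 at the transition state. The guess that C9 would be closer to C4 than to C1 did not hold. On the breaking carbon-carbon contact: the forecast of 2.05 Å for C9-C4 is 0.16 Å shorter than the calculated value. On the forming one: the forecast of 2.15 Å for C9-C1 is 0.13 Å longer than the calculated value and counts as a hit.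

How far the bonds have changed is a matter of bond orders, and the charges are IAO charges and the bond orders are of Wiberg's kind, in the IAO basis, at B3LYP-D3(BJ)/def2-SVP on the data set's geometries. The calculation gives C9-C4 with a bond order of 0.32 at the transition state and C9-C1 with a bond order of 0.38. The ring bond is described by C1-N2 with a bond order of 0.75, and the future imine bond by C4-N2 with a bond order of 1.15. Expressed as shares of the change between reactant and product, C9-C4 has made 65% of its change in bond order, and C1-N2 has made 29% of its change in bond order. For the new bond, C9-C1 has made 41% of its change in bond order. On the two breaking bonds: C9-C4 is further along than C1-N2 at the transition state. Over the whole set, on average the three forming and breaking bonds stand at 45% of their change in bond order at the transition state, and this is a central transition state.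

The last question is the height of the barrier. The forecaster reasoned that opening the small ring would help the step. It thought that the exocyclic imine on C1 should support the positive character developing there as the ring bond stretches. It also argued that the shift would demand considerable reorganisation, and that the product should be only slightly stabilised against the reactant. The forecaster concluded that these influences would offset one another in the barrier. The calculation gives a 67.5 kcal/mol barrier in electronic energy at B3LYP-D3/TZVP in the gas phase (above the reactant as the data set optimised it on its own). On that quantity: the blind forecast of 35.0 kcal/mol for the barrier in electronic energy at B3LYP-D3/TZVP in the gas phase (above the reactant as the data set optimised it on its own) lies 32.5 kcal/mol under the calculated value.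

The energy balance of the two sides completes the case. The calculation gives a -26.4 kcal/mol reaction energy in electronic energy at B3LYP-D3/TZVP in the gas phase (between the molecules of the two sides, each as the data set optimised it on its own). At this level, the calculation shows the product to be more stabilised than was forecast. For the back reaction it gives a reverse barrier in electronic energy at B3LYP-D3/TZVP in the gas phase (above the product as the data set optimised it on its own) that comes to 94.0 kcal/mol.

The answer: a barrier of 67.5 kcal/mol in electronic energy at B3LYP-D3/TZVP in the gas phase (above the reactant as the data set optimised it on its own); a reaction energy of -26.4 kcal/mol in electronic energy at B3LYP-D3/TZVP in the gas phase (between the molecules of the two sides, each as the data set optimised it on its own).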